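How high is the barrier of this step, and what does that number depend on?

Start from the drawing: `C/[N+:9]([O-:5])=[CH:2]/c1ccccc1F.FC(F)(F)C[C:4]#[CH:1]>>C[N:9]1[O:5][CH:1]=[C:4](CC(F)(F)F)[C@H:2]1c1ccccc1F`. N9 carries a methyl group and O5, with a formal plus charge on N9 and a formal minus charge on O5. C2 is joined to N9 by a double bond, and it carries one hydrogen and a phenyl ring with a fluorine on the carbon next to the point of attachment. On the other partner, C1 is the alkyne end that bears hydrogen. C4 carries a methylene group, and that methylene bears the trifluoromethyl group. Two bonds form, C2-C4 and O5-C1, while C2-N9 drops to a single bond and C1-C4 drops from a triple to a double bond. The product holds a ring of five atoms: N9, O5, C1, C4 and C2.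

As drawn, from left to right, this step is a 1,3-dipolar cycloaddition of a nitrone to an alkyne.

The forecaster reasoned that the trifluoromethyl group would make the alkyne a better acceptor, but that the methylene next to C4 would damp this effect. It thought that the fluorophenyl ring would give up some conjugation on the way to the transition state. It also argued that the linear alkyne would have to bend. The forecaster concluded that this weakly activated alkyne would react a bit more slowly than a comparable alkene. For the overall change, the forecaster reasoned that two pi bonds would be traded for two new single bonds, and that the nitrone would give up its charge separation. It expected a strongly exothermic step.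

Now let us put numbers on this. From here on, unless the sentence names something else, read every energy as electronic energy at ωB97M-V/def2-TZVP on geometries from B3LYP-D3(BJ)/def2-SVP in the gas phase and every barrier as measured from the separated molecules. The step has a barrier of 13.9 kcal/mol in electronic energy above the separated molecules at ωB97M-V/def2-TZVP//B3LYP-D3(BJ)/def2-SVP in the gas phase. As for the height of the climb, the blind forecast of 17.5 kcal/mol for the barrier in electronic energy above the separated molecules at ωB97M-V/def2-TZVP//B3LYP-D3(BJ)/def2-SVP in the gas phase was 3.6 kcal/mol too high.

A second starting point is the complex of the two partners, and there the step has a barrier of 21.1 kcal/mol in electronic energy above the complex of the two partners at ωB97M-V/def2-TZVP//B3LYP-D3(BJ)/def2-SVP in the gas phase. Comparing the two zeros, counted from the complex of the two partners the barrier in electronic energy at B3LYP-D3(BJ)/def2-SVP in the gas phase is 10.2 kcal/mol higher than counted from the separated molecules. Keep basis-set superposition in mind: with a double-zeta basis, partners that sit close use each other's basis functions, so the complex and the saddle point both come out a few kcal/mol too low relative to the separated molecules.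

Next, keep the structures and change the method. With the saddle point and the minima on both sides kept as optimised at B3LYP-D3(BJ)/def2-SVP, the barrier in electronic energy above the separated molecules in the gas phase comes to 8.7 kcal/mol at B3LYP-D3(BJ)/def2-SVP, 15.3 kcal/mol at B3LYP-D3(BJ)/def2-TZVP, 16.0 kcal/mol at M06-2X/def2-TZVP, 15.0 kcal/mol at ωB97X-D/6-311+G(d,p) and 13.9 kcal/mol at ωB97M-V/def2-TZVP. Read as shifts, with B3LYP-D3(BJ)/def2-SVP as the reference, B3LYP-D3(BJ)/def2-TZVP//B3LYP-D3(BJ)/def2-SVP gives a barrier, counted from the separated molecules, that is 6.6 kcal/mol higher, in electronic energy in the gas phase. Likewise, with B3LYP-D3(BJ)/def2-SVP as the reference, M06-2X/def2-TZVP//B3LYP-D3(BJ)/def2-SVP gives a barrier, counted from the separated molecules, that is 7.3 kcal/mol higher, in electronic energy in the gas phase. In the same way, with B3LYP-D3(BJ)/def2-SVP as the reference, ωB97X-D/6-311+G(d,p)//B3LYP-D3(BJ)/def2-SVP gives a barrier, counted from the separated molecules, that is 6.3 kcal/mol higher, in electronic energy in the gas phase.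

The medium comes last. For acetonitrile, the barrier, counted from the separated molecules, rises by 4.5 kcal/mol on the way from the gas phase into a conductor-like polarizable continuum model of acetonitrile, at B3LYP-D3(BJ)/def2-SVP, in electronic energy, and the barrier, counted from the separated molecules, rises by 4.3 kcal/mol on the way from the gas phase into the SMD (solvation model based on density) continuum model of acetonitrile, at B3LYP-D3(BJ)/def2-SVP, in electronic energy. For toluene, the barrier, counted from the separated molecules, rises by 2.5 kcal/mol on the way from the gas phase into a conductor-like polarizable continuum model of toluene, at B3LYP-D3(BJ)/def2-SVP, in electronic energy, and the barrier, counted from the separated molecules, rises by 2.7 kcal/mol on the way from the gas phase into the SMD (solvation model based on density) continuum model of toluene, at B3LYP-D3(BJ)/def2-SVP, in electronic energy.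

Finally, consider where the step leads. The step ends with a reaction energy that comes to -36.6 kcal/mol in electronic energy between the minima at the two ends of the path at B3LYP-D3(BJ)/def2-SVP in the gas phase. The calculation also finds a reaction energy that comes to -41.9 kcal/mol in electronic energy between the minima at the two ends of the path at ωB97M-V/def2-TZVP//B3LYP-D3(BJ)/def2-SVP in the gas phase. The step also shows a reaction energy that comes to -49.1 kcal/mol in electronic energy between the separate, relaxed molecules of the two sides at ωB97M-V/def2-TZVP//B3LYP-D3(BJ)/def2-SVP in the gas phase. The blind forecast of -41.0 kcal/mol for the reaction energy in electronic energy between the separate, relaxed molecules of the two sides at ωB97M-V/def2-TZVP//B3LYP-D3(BJ)/def2-SVP in the gas phase was 8.1 kcal/mol too high.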